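On the board we have `CC[c:8]1o[cH:2][cH:4][cH:5]1.COC(OC)[CH:3]=[O:7]>>CC[C@:8]12O[C@H:2]([CH:4]=[CH:5]1)[C@H:3](C(OC)OC)[O:7]2`. An ethyl group sits on C8 of the five-membered ring, right beside the ring oxygen. C2, the other carbon beside that oxygen, carries only a hydrogen, and so do C4 and C5. In the second molecule, C3 is an aldehyde carbon: it carries a hydrogen and the dimethoxymethyl group, and it is double-bonded to O7.

The step drawn here, read from left to right, is a hetero-Diels-Alder reaction of a diene with a heterodienophile.

Two bonds form, C2-C3 and C8-O7. C3-O7 drops to a single bond, C2-C4 and C5-C8 drop to single bonds, and C4-C5 rises to a double bond. At the transition state the reacting atoms form a ring of six atoms, endo with respect to the dimethoxymethyl group.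

How high should this climb be? The forecaster judged that the dimethoxymethyl group would make the aldehyde only a somewhat better acceptor. The forecaster reasoned that the carbonyl pi bond was strong and that the ring would give up its stabilization, so the barrier should stand above those of ordinary cycloadditions of such a ring with activated alkenes. The forecaster argued that one new carbon-carbon bond and one new carbon-oxygen bond would barely pay for the lost carbonyl pi bond and the lost ring conjugation. The adduct should therefore end below the separated molecules.

Before we write any energy, we agree on the convention: unless something else is named, an energy here is an electronic energy at ωB97M-V/def2-TZVP on geometries from B3LYP-D3(BJ)/def2-SVP in the gas phase and a barrier is counted from the separated molecules.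

We begin with the bare climb, and the calculation gives a 17.3 kcal/mol barrier above the separated molecules, in electronic energy at ωB97M-V/def2-TZVP//B3LYP-D3(BJ)/def2-SVP in the gas phase. The blind forecast of 29.0 kcal/mol for the barrier in electronic energy above the separated molecules at ωB97M-V/def2-TZVP//B3LYP-D3(BJ)/def2-SVP in the gas phase proved 11.7 kcal/mol too high.

Now we walk through the other kinds of energy for the same saddle point. With zero-point energy in the count we have a 19.0 kcal/mol barrier above the separated molecules, in electronic energy with zero-point energy at ωB97M-V/def2-TZVP//B3LYP-D3(BJ)/def2-SVP in the gas phase. Next on the board comes an 18.2 kcal/mol barrier above the separated molecules, in enthalpy at ωB97M-V/def2-TZVP//B3LYP-D3(BJ)/def2-SVP in the gas phase.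

The next quantity is the one that governs the rate of the step: the difference between the saddle point and the starting point. In the harmonic treatment we write a 32.7 kcal/mol barrier above the separated molecules, in free energy (harmonic, 1 atm) at ωB97M-V/def2-TZVP//B3LYP-D3(BJ)/def2-SVP in the gas phase. With the low modes treated after Grimme we write a 33.4 kcal/mol barrier above the separated molecules, in free energy (low modes after Grimme, 1 atm) at ωB97M-V/def2-TZVP//B3LYP-D3(BJ)/def2-SVP in the gas phase.

Now the standard state. The harmonic treatment brings a 30.8 kcal/mol barrier above the separated molecules, in free energy (harmonic, 1 M) at ωB97M-V/def2-TZVP//B3LYP-D3(BJ)/def2-SVP in the gas phase. The Grimme treatment brings a 31.5 kcal/mol barrier above the separated molecules, in free energy (low modes after Grimme, 1 M) at ωB97M-V/def2-TZVP//B3LYP-D3(BJ)/def2-SVP in the gas phase.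

From where do we count? Up to now we have used the separated molecules, and the complex of the two partners gives us a second zero. From that complex we find a 23.4 kcal/mol barrier above the complex of the two partners, in electronic energy at ωB97M-V/def2-TZVP//B3LYP-D3(BJ)/def2-SVP in the gas phase. For the free energy with Grimme's low modes, the same zero gives a 26.2 kcal/mol barrier above the complex of the two partners, in free energy (low modes after Grimme, 1 atm) at ωB97M-V/def2-TZVP//B3LYP-D3(BJ)/def2-SVP in the gas phase.

Where does the step lead? The path ends with a reaction energy that comes to 1.5 kcal/mol between the minima at the two ends of the path, in electronic energy at ωB97M-V/def2-TZVP//B3LYP-D3(BJ)/def2-SVP in the gas phase. We also note a reaction energy that comes to 8.0 kcal/mol between the minima at the two ends of the path, in electronic energy at B3LYP-D3(BJ)/def2-SVP in the gas phase. The separated molecules give a reaction energy that comes to -4.6 kcal/mol between the separate, relaxed molecules of the two sides, in electronic energy at ωB97M-V/def2-TZVP//B3LYP-D3(BJ)/def2-SVP in the gas phase. The blind forecast of -2.0 kcal/mol for the reaction energy in electronic energy between the separate, relaxed molecules of the two sides at ωB97M-V/def2-TZVP//B3LYP-D3(BJ)/def2-SVP in the gas phase proved 2.6 kcal/mol too high.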